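`C[Si](C)(C)O[C:9]1=[C:7](Cl)[C@H:5]2CC[C@@H:2]1[C:3]2=[O:4]`

The bonds that have to break are C5-C3 and C2-C3, in the step `C[Si](C)(C)O[C:9]1=[C:7](Cl)[C@H:5]2CC[C@@H:2]1[C:3]2=[O:4]>>C[Si](C)(C)O[C:9]1=[CH:2]CC[CH:5]=[C:7]1Cl.[C-:3]#[O+:4]`. The step drawn here, read from left to right, is a cheletropic loss of carbon monoxide from a cyclic ketone to a diene. No bond forms between two atoms that are unconnected on the left. The starting material is a bicyclic ketone: a six-membered carbon ring made of C2, C5, C7, C9 and two methylene carbons, spanned by the carbonyl carbon C3, which is joined to C2 and to C5. C2 and C5 each carry one hydrogen and are stereocentres as drawn. The ring double bond of the ketone is C7-C9; C7 bears a chlorine atom and C9 a trimethylsilyloxy group, bound through its oxygen. On the right stand two molecules. One is a six-membered carbon ring, a chlorinated silyl enol ether and the diene of the step; the other is carbon monoxide, made of C3 and O4. C5-C7 rises to a double bond and C9-C2 rises to a double bond, while C7-C9 drops to a single bond. Neither C2 nor C5 is a stereocentre in the diene. C3-O4, a double bond in the ketone, is a triple bond in carbon monoxide, with a formal negative charge on C3 and a formal positive charge on O4. In this class one molecule becomes two; a reaction energy here is the product side's energy less the reactant side's, taken between the separate, relaxed molecules of the two sides; the geometries, the harmonic frequencies and the energies all come from one level, B3LYP-D3(BJ)/def2-SVP in the gas phase. The electronic reaction energy of this step, 12.0 kcal/mol, becomes 7.8 kcal/mol with zero-point energy: the correction amounts to -4.2 kcal/mol. Zero-point energy is what vibrations hold even at absolute zero; one molecule ends as two, so some vibrations have turned into free motion, and the product side holds less zero-point energy. Across all classes, over 8,144 computed steps in which one molecule becomes two (none larger than 24 non-hydrogen atoms), the corrections have their median at -3.8 kcal/mol; -5.0 kcal/mol to -2.4 kcal/mol holds four in five; for any such step of a class not counted here: take 3.8 kcal/mol off its electronic reaction energy; margin 1.4 kcal/mol. In this class by itself 454 steps are counted: a median correction of -4.1 kcal/mol, with four in five from -4.3 kcal/mol to -3.8 kcal/mol; the step told here stands inside that range. The class's rule gives a further step's reaction energy with zero-point energy as its electronic reaction energy less 4.1 kcal/mol, give or take 0.3 kcal/mol, that range's farthest reach from its median; the margins told here describe the correction's spread, not the reaction energy's accuracy. Here the rule by the count of molecules yields 8.2 kcal/mol and the calculation 7.8 kcal/mol: a gap of 0.4 kcal/mol, inside that rule's margin of 1.4 kcal/mol. Worked with the class's median, 12.0 kcal/mol less 4.1 kcal/mol comes to 7.9 kcal/mol, 0.1 kcal/mol from the computed 7.8 kcal/mol, inside the class's margin of 0.3 kcal/mol; the nearer estimate is the class's. For steps of this kind the more reliable ωB97M-V/def2-TZVP puts the electronic reaction energy about 5 kcal/mol lower than B3LYP-D3(BJ)/def2-SVP does, which would make it about +7 kcal/mol for this step.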